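`C[BH-:6](C)[O+:9]=[CH:5]Cc1cccc(C(F)(F)F)c1`

Two methyl groups and one hydrogen, H6, sit on the boron atom B6 of the molecule on the left of this reaction: `C[BH-:6](C)[O+:9]=[CH:5]Cc1cccc(C(F)(F)F)c1>>C[B:6](C)[O:9][CH2:5]Cc1cccc(C(F)(F)F)c1`. The step drawn here, read from left to right, is a hydride shift from boron to carbon in the Lewis adduct of a borane and a carbonyl compound. What else stands at the reacting atoms? Follow the labels with me, and you will find a chain: H6 on B6, B6 on O9, O9 on C5. The drawing gives B6 a formal negative charge and O9 a formal positive charge, and O9 is joined to C5 by a double bond. And C5 itself? It bears one hydrogen of its own, which stays there through the step, and a methylene group. That methylene group links C5 to a benzene ring, a ring of six carbons. You will find a trifluoromethyl group on that ring, at the meta position relative to the methylene link. These groups carry no labels, and none of their bonds changes in the step as drawn. Which bonds do change, then? B6-H6 breaks and H6-C5 forms, so H6 passes from boron to carbon. C5-O9 drops to a single bond. B6-O9 is drawn as a single bond on both sides of the arrow. What is new in the product? Both formal charges are gone, and C5 now bears two hydrogens beside its methylene group. Boron now has three neighbours: its two methyl groups and O9. Counted from the reactant at its lowest located minimum: electronic energies, gas phase, geometries from B3LYP-D3(BJ)/def2-SVP throughout. At B3LYP/def2-SVP this step's barrier is 13.1 kcal/mol, at B3LYP-D3(BJ)/def2-SVP 11.3 kcal/mol: a move by -1.8 kcal/mol. Of its class 30 steps are computed alike: for them that move has a median of -1.0 kcal/mol, and eight of ten lie between -1.8 kcal/mol and -0.7 kcal/mol: this step lies at the lower edge of that span. A next step of this class computed alike: its barrier at B3LYP/def2-SVP plus the class's median, give or take 0.8 kcal/mol, is what to expect at B3LYP-D3(BJ)/def2-SVP: it held in eight of ten or more of these steps. For this step too the sum came within the allowance: 12.1 kcal/mol, 0.8 kcal/mol from its barrier at B3LYP-D3(BJ)/def2-SVP.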